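In `C[O:8][C:2](O)(O)[CH:7](O)[OH:6]>>C[O:8][C@@H:7](O)[C:2](O)(O)[OH:6]` the bonds to be made are C2-O6 and C7-O8, and the bonds to be broken are C2-O8 and C7-O6. The bonds that change in this step: two carbon-oxygen bonds form and two carbon-oxygen bonds break; the members of its class, steps that start from one molecule, drawn from two public data sets and recomputed here, share this pattern. For the class it counts which bonds change and which of them share an atom, nothing else in the molecule; no member has more than 9 non-hydrogen atoms. The reactant is an open chain of two carbon atoms joined by a single bond, with five oxygen atoms spread over them and one methyl group. C2 carries three oxygens and no hydrogen: O8, which holds the methyl group and makes up a methoxy group, and two hydroxyl groups. C7 carries two oxygens and one hydrogen: O6, a hydroxyl oxygen, and a second hydroxyl group. The molecule carries no charge, and neither carbon is a stereocentre as drawn. O8 and O6 stand on neighbouring carbons, and each has to pass to the carbon that the other leaves. At the saddle point the reacting atoms C2, O6, C7 and O8 form a ring of four atoms. In the product C2 bears three hydroxyl groups, while C7 bears the methoxy group, one hydroxyl group and its hydrogen; with four different groups on it, C7 is drawn with a defined configuration. Both barriers are electronic energies in the gas phase, counted from the minimum at the reactant end of the path, on geometries from B3LYP-D3(BJ)/def2-SVP. Between B3LYP/def2-SVP and B3LYP-D3(BJ)/def2-SVP this step's barrier moves by +0.2 kcal/mol: from 74.4 kcal/mol to 74.6 kcal/mol. Eight of ten of the 127 steps of its class computed alike show a move between -0.6 kcal/mol and 0.0 kcal/mol, with a median of -0.3 kcal/mol: this step lies over the upper end of that span. In the median the class hardly moves, by -0.3 kcal/mol: what matters is the allowance; the barrier at B3LYP-D3(BJ)/def2-SVP of a next step computed alike is estimated by its barrier at B3LYP/def2-SVP with the class's median added, give or take 0.3 kcal/mol: the sum lay that near in eight of ten or more of the steps counted. Taken as it is, this step's barrier at B3LYP/def2-SVP misses the one at B3LYP-D3(BJ)/def2-SVP by 0.2 kcal/mol; the class's median added gives a sum of 74.1 kcal/mol, 0.5 kcal/mol away: outside the allowance; for this one step adding the median widens the miss. This step is itself among the 127 steps counted.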